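Let us put up what the forecaster had in front of it: `c1(NCCCNc2c3ccc(cc3ncc2)Cl)ncc[c:2]([Cl:4])n1.C[NH:6]C>>N(CCCNc1ncc[c:2](n1)[NH+:6](C)C)c1c2ccc(Cl)cc2ncc1.[Cl-:4]`. The forecaster thought C2 would be strongly activated, since the negative charge pushed into the ring on attack should be well accommodated.

In kind, the step is an attack of a neutral amine on a heteroaryl carbon that bears chlorine. On the left, the substrate carries Cl4 on C2 of a six-membered ring with two ring nitrogens. A chain of three methylene groups links that ring, through two amine nitrogens, to a second ring system that bears its own chlorine. N6 of the dimethylamine carries two methyl groups and one hydrogen, and on the right it keeps all three and bears a formal positive charge. C2-N6 forms and C2-Cl4 breaks, and chloride stands alone on the right.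

Now let us follow the forecaster's thinking. The forecaster reasoned that charge separation would be the main cost in the gas phase. It judged that N6 would turn positive and that negative charge would gather in the ring and on Cl4. The forecaster concluded that the addition and the departure of chloride would be coupled in a single step. The forecaster pictured the leaving chloride leaning toward the hydrogen on N6. That contact was thought to make the reaction feasible. At the transition state, C2-N6 should be fairly advanced. C2-Cl4 should be clearly stretched, since chloride would have to begin leaving to relieve the ring of its excess charge. The forecaster judged dimethylamine a good nucleophile, but it reasoned that charge separation would weigh on the barrier.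

Let us turn to the calculation. OrbMol v2 (a neural network potential) produced both energies and geometries. Numbers mean gas-phase electronic energy, counted from the separate molecules.

How high is the climb? We arrive at a barrier that comes to 11.3 kcal/mol. The blind forecast of 27.0 kcal/mol for the barrier lies 15.7 kcal/mol over the calculated value. One initial conformer stands behind the barrier.

GFN2-xTB yielded both the charges and the Wiberg bond orders. Between the two molecules, the dimethylamine has given up electron density at the transition state, and the substrate has taken up electron density at the saddle point.

Now we look at the bond that forms. The product side shows C2-N6 of length 1.48 Å at the path's end. On the board for the saddle point we write a bond order of 0.44 for C2-N6 at the saddle and a C2-N6 distance of 1.84 Å in the transition state. The guess of 1.62 Å for C2-N6 is 0.22 Å shorter than the calculated value.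

Last on the board is the bond that breaks. The reactant side shows C2-Cl4 of length 1.73 Å at the path's reactant end. For the saddle point we write a bond order of 0.86 for C2-Cl4 in the transition state and a C2-Cl4 distance of 1.83 Å at the saddle point. The guess of 2.15 Å for C2-Cl4 is 0.32 Å longer than the calculated value. The potential imitates ωB97M-V/def2-TZVPD. The energy of the saddle point was lowered by three tenths of a kcal/mol, to agree with DFT on similar steps. Not drawn is a hydrogen bond at the end, from a hydrogen on nitrogen of the dimethylamine to a ring nitrogen of the substrate.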